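`C[C:5]([CH:8]=[CH2:1])=[CH2:2].O=C[C:9](Br)=[CH2:4]`

Six atoms make up the ring in which the bonds change: C1, C8, C5 and C2 of the diene `C[C:5]([CH:8]=[CH2:1])=[CH2:2]`, and C4 and C9 of the alkene `O=C[C:9](Br)=[CH2:4]`. The methyl group stands on C5; the bromine and the aldehyde group stand on C9. The diene offers its two methylene ends, C1 and C2, and the alkene offers C4 and C9. What has to be settled at the outset is which end meets which.

Two pairings exist. In the para pairing, C1-C9 forms and C2-C4 forms, as in `C[C:5]([CH:8]=[CH2:1])=[CH2:2].O=C[C:9](Br)=[CH2:4]>>C[C:5]1=[CH:8][CH2:1][C@:9](Br)(C=O)[CH2:4][CH2:2]1`. In the meta pairing, C1-C4 forms and C2-C9 forms, as in `C[C:5]([CH:8]=[CH2:1])=[CH2:2].O=C[C:9](Br)=[CH2:4]>>C[C:5]1=[CH:8][CH2:1][CH2:4][C@@:9](Br)(C=O)[CH2:2]1`. Both pairings share the remaining changes: C8-C5 rises to a double bond, while C1-C8, C5-C2 and C4-C9 each drop to a single bond. Every product is a drawn ring of six carbons with a double bond between C5 and C8. In the para products, C9 stands opposite C5 across that ring; in the meta products, C2 alone separates them. Each pairing also goes by two names, endo and exo. The four products as drawn are `CC1=CC[C@](Br)(C=O)CC1` for endo para, `CC1=CC[C@@](Br)(C=O)CC1` for exo para, `CC1=CCC[C@](Br)(C=O)C1` for exo meta and `CC1=CCC[C@@](Br)(C=O)C1` for endo meta. Within each pairing, the endo and exo drawings are mirror images, and the hand drawn is arbitrary: each path gives both enantiomers.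

Three things have to be known before anything can be claimed. How far apart are the reacting carbons at each transition state? How high does each barrier stand? Does any one path stand clear of the others?

To speak of how far a bond has come needs a definition: the bond orders are of Wiberg's kind, in the IAO basis and the charges are IAO charges, at B3LYP-D3(BJ)/def2-SVP. Take the para pairing in its endo shape. The calculation finds lengths of 2.80 Å for C1-C9 and 2.00 Å for C2-C4 at the transition state of the endo para path. Its exo counterpart shows lengths of 2.72 Å for C1-C9 and 2.01 Å for C2-C4 at the transition state of the exo para path. Now the meta pairing, where the new bonds carry other labels. The optimised structures have lengths of 2.01 Å for C1-C4 and 2.63 Å for C2-C9 at the transition state of the exo meta path, and lengths of 2.00 Å for C1-C4 and 2.70 Å for C2-C9 at the transition state of the endo meta path.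

Distances are one matter and energies another. How high are the four barriers? What follows is electronic energy at ωB97M-V/def2-TZVP on geometries from B3LYP-D3(BJ)/def2-SVP in the gas phase wherever nothing else is named, with each barrier counted from the separated molecules. In rising order of the barrier in electronic energy above the separated molecules at ωB97M-V/def2-TZVP//B3LYP-D3(BJ)/def2-SVP in the gas phase: the endo para path, 14.5 kcal/mol, and the endo meta path, 15.1 kcal/mol, about the same; the exo para path, 16.4 kcal/mol, and the exo meta path, 17.0 kcal/mol, about the same.

Can the two endo paths be told apart? The barrier in electronic energy above the separated molecules at ωB97M-V/def2-TZVP//B3LYP-D3(BJ)/def2-SVP in the gas phase of the endo para path and that of the endo meta path lie 0.6 kcal/mol apart, which counts as about the same. On that pair, the endo para path and the endo meta path lie too close to name a winner. And the exo para path, set beside the endo para path? The barrier in electronic energy above the separated molecules at ωB97M-V/def2-TZVP//B3LYP-D3(BJ)/def2-SVP in the gas phase of the exo para path lies 1.9 kcal/mol above that of the endo para path. The exo meta path needs the same check: the barrier in electronic energy above the separated molecules at ωB97M-V/def2-TZVP//B3LYP-D3(BJ)/def2-SVP in the gas phase of the exo meta path lies 2.5 kcal/mol above that of the endo para path. Across all four paths the calculation comes to a range of 2.5 kcal/mol between the lowest and the highest value of the barrier in electronic energy above the separated molecules at ωB97M-V/def2-TZVP//B3LYP-D3(BJ)/def2-SVP in the gas phase in the series.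

What about the products themselves? In rising order of the reaction energy in electronic energy between the separate, relaxed molecules of the two sides at ωB97M-V/def2-TZVP//B3LYP-D3(BJ)/def2-SVP in the gas phase: the endo para path, -49.9 kcal/mol, and the exo para path, -49.9 kcal/mol, and the endo meta path, -49.7 kcal/mol, and the exo meta path, -49.7 kcal/mol, about the same.

Back to the bonds, with one question at a time. Which new bond has come further in the para pairing? C2-C4 is further along than C1-C9 at the transition state of the endo para path, and C2-C4 is further along than C1-C9 at the transition state of the exo para path. And in the meta pairing? C1-C4 is further along than C2-C9 at the transition state of the exo meta path, and C1-C4 is further along than C2-C9 at the transition state of the endo meta path.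

What charges do the two alkene carbons carry in each pairing? The endo paths serve as the test case: the calculation has -0.14 e on C9 at the transition state of the endo para path and -0.23 e on C4, then -0.12 e on C9 at the transition state of the endo meta path and -0.24 e on C4.

One question remains: where along the way do these saddle points stand? The transition state is early in all four paths.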